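How do `O=C=CF` and `O=CCF` join up to give `O=C1O[C@H](CF)[C@H]1F`, and what happens along the path between them?

Good question, and the drawings already tell us a lot, so let us read them slowly. The labelled reaction is `O=[C:3]=[CH:4]F.FC[CH:5]=[O:6]>>O=[C:3]1[C@H:4](F)[C@@H:5](CF)[O:6]1`. In `O=[C:3]=[CH:4]F`, C3 is the middle carbon of a chain of three heavy atoms: it has a double bond to its outer oxygen and another to C4. C4 carries a fluorine and a hydrogen, so the fluorine sits directly on one of the reacting atoms. In `[O:6]=[CH:5]CF`, C5 is the aldehyde carbon, with a double bond to O6 and a hydrogen of its own. Next to C5 stands a methylene group that carries the second fluorine.

Now the product. It holds a four-membered ring. Go round that ring and you meet C3, C4, C5 and O6, and then you are back at C3. C3 keeps its outer oxygen, C4 keeps its fluorine, and C5 keeps the fluoromethyl group. Comparing the two ends gives the list of changes. Two bonds form, C4-C5 and C3-O6. C4-C3 drops to a single bond, and C5-O6 drops to a single bond as well. Neither carbon-fluorine bond is on that list.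

The drawings leave three questions open. How high is the climb? Where on the path does the transition state lie? And do C4-C5 and C3-O6 change together or one after the other?

To walk the path we need two conventions. Unless something else is named, an energy here is an electronic energy at B3LYP-D3(BJ)/def2-SVP in the gas phase, and a barrier is counted from the complex of the two partners. Also, charges are IAO charges and bond orders are Wiberg bond orders in the IAO basis.

Look now at the atoms of the two new bonds at the saddle point. 27% into the stretch of the path in which the bonds change, the electronic energy at B3LYP-D3(BJ)/def2-SVP in the gas phase stands at 15.9 kcal/mol above the complex of the two partners; C4-C5 is 2.38 Å long (bond order 0.25), C3-O6 is 1.85 Å long (0.37). That settles the question of place: the transition state comes at 27% of the stretch of the path in which the bonds change, and judged by how far the bond changes have come, the transition state is early.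

How high is the climb, then? In the calculation it comes out as a 15.9 kcal/mol barrier in electronic energy above the complex of the two partners at B3LYP-D3(BJ)/def2-SVP in the gas phase. Beside it stands a 17.9 kcal/mol barrier in electronic energy above the complex of the two partners at ωB97M-V/def2-TZVP//B3LYP-D3(BJ)/def2-SVP in the gas phase.

Next, take the two new bonds one at a time, each with its own marker on the path. C4-C5 is half changed at 42% of the stretch of the path in which the bonds change, and C3-O6 is half changed at 35% of that stretch. As for the overall shape of the profile, the path runs in one stage.

One place remains to look at: the product end, where the ring stands closed and the same two bonds can be read once more. There, 100% into the stretch of the path in which the bonds change, the electronic energy at B3LYP-D3(BJ)/def2-SVP in the gas phase stands at 24.8 kcal/mol below the complex of the two partners; C4-C5 is 1.60 Å long (bond order 0.92), C3-O6 is 1.39 Å long (0.97).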